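The bonds to be made and broken can be read from the reaction as drawn: `C/[N:6]=[CH:8]\C.C=[CH:5][CH2:3][NH2:7]>>[NH:7]=[CH2:3].C=[CH:5][CH:8](C)[NH:6]C`. C5-C8 forms and H7-N6 forms, while C3-C5 breaks and N7-H7 breaks. C3-N7 rises to a double bond and C8-N6 drops to a single bond.

What travels, then? Reading the structures, H7 passes from N7 to N6, and C5, with its double bond, passes from C3 to C8. N7 stays on C3, and that pair leaves as the molecule `C=N`.

Which atoms make up the saddle point of this step? There the reacting atoms form a ring of six atoms, H7, N7, C3, C5, C8 and N6 in turn.

Where was that structure found? The saddle point and the minima on both sides were optimised at B3LYP-D3(BJ)/def2-SVP in the gas phase. Every other level here is a single point on those geometries, and two such levels stand beside the geometry's own.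

What does a change of level do to the barrier? Energies need their convention before that question can be taken up. Barriers are counted from the separated molecules; unless something else is named they are given in electronic energy, in the gas phase, at B3LYP-D3(BJ)/def2-SVP. Take the level whose name stands nearest to the geometry's own: in the calculation, set against B3LYP-D3(BJ)/def2-SVP, B3LYP/def2-SVP//B3LYP-D3(BJ)/def2-SVP raises the barrier, counted from the separated molecules, by 7.0 kcal/mol, both in electronic energy in the gas phase. Now the name changes in functional and in basis set as well. Here the calculation finds that, set against B3LYP-D3(BJ)/def2-SVP, ωB97M-V/def2-TZVP//B3LYP-D3(BJ)/def2-SVP raises the barrier, counted from the separated molecules, by 13.1 kcal/mol, both in electronic energy in the gas phase.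

How high, then, is the barrier at each of the three levels? Keeping the structures of the saddle point and of the minima on both sides as B3LYP-D3(BJ)/def2-SVP gave them, the barrier in electronic energy above the separated molecules in the gas phase is 56.0 kcal/mol at B3LYP-D3(BJ)/def2-SVP, 63.0 kcal/mol at B3LYP/def2-SVP and 69.1 kcal/mol at ωB97M-V/def2-TZVP.

One question remains open: what energy separates the two sides of the drawn reaction? The calculation arrives at a reaction energy in electronic energy between the separate, relaxed molecules of the two sides at B3LYP-D3(BJ)/def2-SVP in the gas phase that comes to 4.4 kcal/mol. Next in the same order of levels comes a reaction energy in electronic energy between the separate, relaxed molecules of the two sides at B3LYP/def2-SVP//B3LYP-D3(BJ)/def2-SVP in the gas phase that comes to 5.6 kcal/mol. The third figure is a reaction energy in electronic energy between the separate, relaxed molecules of the two sides at ωB97M-V/def2-TZVP//B3LYP-D3(BJ)/def2-SVP in the gas phase that comes to 2.8 kcal/mol.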